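`O=[C:9]([OH:2])[CH:1](O)O`

Two hydroxyl groups, one hydrogen and a carboxyl group sit on C1 in `O=[C:9]([OH:2])[CH:1](O)O`; the carboxyl carbon C9 bears a doubly bonded oxygen and the hydroxyl oxygen O2, and O2 carries the hydrogen H2. The step as drawn is `O=[C:9]([OH:2])[CH:1](O)O>>O[CH2:1]O.O=[C:9]=[O:2]`. Its class: steps of two public data sets, computed anew, in which bonds between the same elements form, break and change their order in the same pattern. The reactant is a neutral carboxylic acid whose carbon next to the carboxyl group holds a pair of hydroxyl groups; it contains no ring, and no atom in it bears a formal charge. One molecule enters the step and two leave it: methanediol `O[CH2:1]O` and carbon dioxide `O=[C:9]=[O:2]`. The four reacting atoms lie in one chain as drawn, with H2 on O2, O2 on C9 and C9 on C1. The bond C1-C9, the one carbon-carbon bond of the reactant, breaks, and this parts the carboxyl carbon from C1. The bond O2-H2 breaks as well, so O2 bears no hydrogen in the product. The bond C1-H2 forms, which joins the two ends of the chain, and C9-O2 rises to a double bond. The two hydroxyl groups on C1 and the doubly bonded oxygen on C9 carry no labels, and none of their bonds is among those that change. New in the products are a second hydrogen on C1, which still bears both hydroxyl groups, and a second double bond on C9, which now bears two oxygens and nothing else. At the saddle point C1, C9, O2 and H2 form a ring of four atoms. Gas phase, electronic energies, barriers from the minimum at the reactant end of the path; the geometries come from B3LYP-D3(BJ)/def2-SVP. This step's barrier reads 77.1 kcal/mol at M06-2X/def2-TZVP and 76.5 kcal/mol at ωB97M-V/def2-TZVP, a move by -0.6 kcal/mol. The 194 steps of its class computed alike show -0.3 kcal/mol in the median for that change, eight of ten between -1.2 kcal/mol and 0.0 kcal/mol: this step lies inside that span. The class's median move, -0.3 kcal/mol, is small: what counts on a next step of this class computed alike is the allowance: the barrier at M06-2X/def2-TZVP with the median added came within 0.9 kcal/mol of the barrier at ωB97M-V/def2-TZVP in eight of ten or more of these steps. For this step the sum is 76.8 kcal/mol and the barrier at ωB97M-V/def2-TZVP 76.5 kcal/mol: 0.3 kcal/mol apart, within the allowance; with nothing added the two barriers lie 0.6 kcal/mol apart; this step is one of the 194 steps counted.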